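What barrier and what bond lengths at the saddle point belong to the step `[CH2:3]=[CH:4][CH2:7][O:8]/[C:5](C1[C@@H](NC(=O)NC=1C)c1ccc(Cl)cc1)=[CH:2]/C>>C1(NC(C)=C([C:5](=[O:8])[C@H:2](C)[CH2:3][CH:4]=[CH2:7])[C@@H](N1)c1ccc(cc1)Cl)=O`?

On seeing the structures, the forecaster reasoned that the unsubstituted parent ether would serve as the yardstick for the barrier. In kind, the step is the Claisen rearrangement of an allyl enol ether. In the reactant, O8 joins C5 to the methylene carbon C7 of the allyl group, and C4 and C3 make up that group's terminal alkene. C5 is doubly bonded to C2, which carries a methyl group. C5 is also bonded to a carbon of a six-membered ring that holds two nitrogens, a carbonyl group and a carbon bearing a chlorophenyl group. In the product, C3-C2 is a new bond and C7-O8 is lost. C5-C2 turns into a single bond and O8-C5 rises to a double bond, so C5 is a ketone carbon. C3-C4 drops to a single bond and C4-C7 becomes a double bond.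

The forecaster reasoned that several features of this reactant should bring the barrier under that of the parent. It argued that the ring nitrogen would push electron density through the incipient vinylogous amide. That donation was thought to stabilise the developing carbonyl in a polarised, dissociative transition state. The forecaster assumed that the ring alkene would be twisted out of conjugation with the enol ether, and it expected that twist to be relieved at the saddle point. The methyl group on C2 was thought to make that carbon more electron-rich while hindering bond formation slightly, so the forecaster judged its net effect to be small. The forecaster concluded that the barrier should lie under the parent's. The forecaster expected C7-O8 to stretch a little beyond its length in the parent because of the donor at C5. The forecaster expected C3-C2 to stay long because the dissociative character should keep the two fragments apart.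

Both energies and geometries come from a neural network potential named OrbMol v2. Barriers start from the starting minimum, as gas-phase electronic energy. For this step the calculation arrives at a barrier that comes to 32.3 kcal/mol. The blind forecast of 25.0 kcal/mol for the barrier lies 7.3 kcal/mol under the calculated value. The step as a whole carries a reaction energy of -19.3 kcal/mol between the two end minima. The path was followed from one initial conformer.

Bond orders are Wiberg's, taken from GFN2-xTB. The bond that forms and the bond that breaks show C3-C2 with a bond order of 0.37 at the transition state and C7-O8 with a bond order of 0.52. Around C5 stand C5-C2 with a bond order of 1.41 and O8-C5 with a bond order of 1.30. In the allyl part stand C4-C7 with a bond order of 1.34 and C3-C4 with a bond order of 1.53.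

The breaking bond has C7-O8 at 1.42 Å at the reactant end of the path and C7-O8 at 1.81 Å at the saddle. The guess of 2.02 Å for C7-O8 is 0.21 Å longer than the calculated value. The forming bond has C3-C2 of length 1.54 Å in the path's last minimum and C3-C2 at 2.15 Å at the saddle point. The guess of 2.40 Å for C3-C2 is 0.25 Å longer than the calculated value. The potential approximates ωB97M-V with def2-TZVPD. To agree with DFT on like steps, the energy of the saddle point was lowered by three tenths of a kcal/mol.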